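In the reaction `O=[C:9]1[CH2:8][C@H:7](c2ccc(Br)cc2)[CH2:5]1>>O=[C:9]=[CH2:8].Brc1ccc([CH:7]=[CH2:5])cc1`, a carbonyl oxygen sits on C9 and a para-bromophenyl group sits on C7.

The step drawn here, read from left to right, is a [2+2] cycloreversion of a cyclobutanone to a ketene and an alkene.

What does the reactant look like? The ketone `O=[C:9]1[CH2:8][CH:7](c2ccc(Br)cc2)[CH2:5]1` has a ring of four carbon atoms. C9 is bonded to C8 and C5, and C7 is bonded to the same two carbons, while C9 and C7 share no bond. C8 and C5 are methylene carbons with two hydrogens each, and C7 bears one hydrogen beside its aryl group.

What stands on the product side? The ketene `[CH2:8]=[C:9]=O` takes C9, with its oxygen, and C8. The alkene `[CH2:5]=[CH:7]c1ccc(Br)cc1` takes C7, with its aryl group, and C5, which is now a methylene end.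

Which bonds are gone, and which are new? C8-C7, between a methylene carbon and the aryl-bearing carbon, breaks. C5-C9, between a methylene carbon and the carbonyl carbon, breaks as well. The products hold no bond between atoms that were apart in the reactant. C8-C9, single in the ring, rises to a double bond. C7-C5, also single in the ring, rises to a double bond.

Only the level of the energy changes: the geometries are those of B3LYP-D3(BJ)/def2-SVP; all energies are electronic energies in the gas phase; reaction energies are differences between the separate, relaxed molecules of the two sides.

For this step the calculation gives a reaction energy of 23.6 kcal/mol at B3LYP-D3(BJ)/def2-SVP and of 17.4 kcal/mol at B3LYP-D3(BJ)/def2-TZVP; that is a shift of -6.2 kcal/mol.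

Over 53 counted steps of this class, the shift has its median at -6.6 kcal/mol; -7.3 kcal/mol to -6.1 kcal/mol holds eight of ten; among those counted, this step lies inside that span.

On a further step of the class, its reaction energy at B3LYP-D3(BJ)/def2-SVP less 6.6 kcal/mol stands for the one at B3LYP-D3(BJ)/def2-TZVP, with a margin of 0.7 kcal/mol (how far the span above reaches from its median); that margin is on the change of level alone.

For this step the rule yields 23.6 kcal/mol less 6.6 kcal/mol, that is 17.0 kcal/mol; the calculation at B3LYP-D3(BJ)/def2-TZVP has 17.4 kcal/mol; 0.4 kcal/mol apart, inside the margin. This step's reaction energy is better taken from ωB97M-V/def2-TZVP, which on the same geometries gives +24.5 kcal/mol.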